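The step `CC(=O)[N-:9]/[N+:4](C)=[N:1]/C.C[C:5]#[C:8]c1ncco1>>CC(=O)[N:9]1[N:4](C)[N:1](C)[C:5](C)=[C:8]1c1ncco1` has to make two bonds, N1-C5 and N9-C8. Both join the ends of the three-nitrogen chain to the two carbons of the alkyne: N1 carries a methyl group and meets C5, which also carries a methyl group, while N9 carries the acetyl group and meets C8, the carbon that bears the oxazole ring. No bond is broken outright as drawn. N1-N4 drops to a single bond, and C5-C8, a triple bond in the alkyne, drops to a double bond. The product is a five-membered ring of N9, N4, N1, C5 and C8. As drawn, from left to right, this step is a 1,3-dipolar cycloaddition of an azimine to an alkyne.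

The saddle point and the minima on both sides were optimised at B3LYP-D3(BJ)/def2-SVP, and every other level below is a single point on those geometries. How high does the saddle point stand above the complex of the two partners, how much energy separates the two ends of the path, and how far do these numbers differ from level to level? The level is B3LYP-D3(BJ)/def2-SVP in the gas phase and the energies are given in electronic energy, unless something else is named; a barrier is counted from the complex of the two partners.

Starting with the level of the optimisation, the calculation finds a barrier in electronic energy above the complex of the two partners at B3LYP-D3(BJ)/def2-SVP in the gas phase that comes to 19.4 kcal/mol. For the whole step it finds a reaction energy in electronic energy between the minima at the two ends of the path at B3LYP-D3(BJ)/def2-SVP in the gas phase that comes to -52.1 kcal/mol.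

The first variation keeps the functional and changes the basis set. The step then shows a barrier in electronic energy above the complex of the two partners at B3LYP-D3(BJ)/6-31G(d)//B3LYP-D3(BJ)/def2-SVP in the gas phase that comes to 18.7 kcal/mol. For the whole step there is a reaction energy in electronic energy between the minima at the two ends of the path at B3LYP-D3(BJ)/6-31G(d)//B3LYP-D3(BJ)/def2-SVP in the gas phase that comes to -50.7 kcal/mol. Set against B3LYP-D3(BJ)/def2-SVP, B3LYP-D3(BJ)/6-31G(d)//B3LYP-D3(BJ)/def2-SVP moves the barrier, counted from the complex of the two partners, by 0.7 kcal/mol, which counts as about the same, both in electronic energy in the gas phase.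

The second variation returns to the basis set of the geometry and changes the functional. Here the step has a barrier in electronic energy above the complex of the two partners at PBE0-D3(BJ)/def2-SVP//B3LYP-D3(BJ)/def2-SVP in the gas phase that comes to 18.1 kcal/mol. The same single point supplies a reaction energy in electronic energy between the minima at the two ends of the path at PBE0-D3(BJ)/def2-SVP//B3LYP-D3(BJ)/def2-SVP in the gas phase that comes to -61.1 kcal/mol. Set against B3LYP-D3(BJ)/def2-SVP, PBE0-D3(BJ)/def2-SVP//B3LYP-D3(BJ)/def2-SVP lowers the barrier, counted from the complex of the two partners, by 1.3 kcal/mol, both in electronic energy in the gas phase.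

Three levels remain, each with a functional of its own, and two of them share a basis set. One of that pair yields a barrier in electronic energy above the complex of the two partners at M06-2X/def2-TZVP//B3LYP-D3(BJ)/def2-SVP in the gas phase that comes to 22.5 kcal/mol. Beside it stands a reaction energy in electronic energy between the minima at the two ends of the path at M06-2X/def2-TZVP//B3LYP-D3(BJ)/def2-SVP in the gas phase that comes to -51.3 kcal/mol. Set against B3LYP-D3(BJ)/def2-SVP, M06-2X/def2-TZVP//B3LYP-D3(BJ)/def2-SVP raises the barrier, counted from the complex of the two partners, by 3.2 kcal/mol, both in electronic energy in the gas phase.

The other member of the pair yields a barrier in electronic energy above the complex of the two partners at ωB97M-V/def2-TZVP//B3LYP-D3(BJ)/def2-SVP in the gas phase that comes to 22.5 kcal/mol. Its companion number is a reaction energy in electronic energy between the minima at the two ends of the path at ωB97M-V/def2-TZVP//B3LYP-D3(BJ)/def2-SVP in the gas phase that comes to -53.7 kcal/mol. Set against B3LYP-D3(BJ)/def2-SVP, ωB97M-V/def2-TZVP//B3LYP-D3(BJ)/def2-SVP raises the barrier, counted from the complex of the two partners, by 3.2 kcal/mol, both in electronic energy in the gas phase.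

The last level has a basis set of its own, and there the step shows a barrier in electronic energy above the complex of the two partners at ωB97X-D/6-311+G(d,p)//B3LYP-D3(BJ)/def2-SVP in the gas phase that comes to 22.7 kcal/mol. Next to it comes a reaction energy in electronic energy between the minima at the two ends of the path at ωB97X-D/6-311+G(d,p)//B3LYP-D3(BJ)/def2-SVP in the gas phase that comes to -53.3 kcal/mol. Set against B3LYP-D3(BJ)/def2-SVP, ωB97X-D/6-311+G(d,p)//B3LYP-D3(BJ)/def2-SVP raises the barrier, counted from the complex of the two partners, by 3.3 kcal/mol, both in electronic energy in the gas phase.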